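Before any energy, I look at what sits where in the drawing: `N#C[C:2]1=[CH:5][CH:6]=[CH:7]CC1.CC(=O)[C:8]#[CH:9]>>CC(=O)[C:8]1=[CH:9][C@H:7]2CC[C@:2]1(C#N)[CH:5]=[CH:6]2`. In the six-membered ring of the left-hand molecule, C2 carries the cyano group and is double-bonded to C5. C5 and C6 each carry a hydrogen, and C6 is double-bonded to C7. C7 also carries a hydrogen, and two methylene carbons link it back round to C2. In the alkyne, C8 carries the acetyl group and C9 carries a hydrogen.

Reading across the arrow, C2-C8 and C7-C9 are the two new bonds, so the carbon with the cyano group ends up joined to the carbon with the acetyl group. C5-C6 rises to a double bond, while C2-C5 and C6-C7 each drop to a single bond. C8-C9 is drawn triple on the left and double on the right.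

As drawn, from left to right, this step is a Diels-Alder reaction with an alkyne as the dienophile. Turning an acyl group about its bond to the alkyne carbon can give more than one saddle point, and only one of them is given here, so its barrier is not shown to be the lowest; in a check of twelve reactions of ester and ketone alkynes (b3lyp-d3bj with def2-svp, three starts each, one group turned) two or three were found, the next about as high as the lowest on ten.

At the saddle point, the reacting atoms form a ring of six atoms. That saddle point and the minima on both sides were optimised at B3LYP-D3(BJ)/def2-SVP, and M06-2X/def2-TZVP and PBE0-D3(BJ)/def2-SVP are single points on those geometries. A synthetic chemist wants one number for the climb, but a barrier always belongs to a level. How far apart are the levels for this step, and how high is the climb at each of them?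

For all that comes next, the level is B3LYP-D3(BJ)/def2-SVP in the gas phase, the energies are given in electronic energy and a barrier is counted from the separated molecules, unless something else is named. Taking the other levels one at a time, set against B3LYP-D3(BJ)/def2-SVP, M06-2X/def2-TZVP//B3LYP-D3(BJ)/def2-SVP raises the barrier, counted from the separated molecules, by 8.3 kcal/mol; both barriers are in electronic energy in the gas phase. At the second single-point level, set against B3LYP-D3(BJ)/def2-SVP, PBE0-D3(BJ)/def2-SVP//B3LYP-D3(BJ)/def2-SVP lowers the barrier, counted from the separated molecules, by 1.5 kcal/mol; both barriers are in electronic energy in the gas phase.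

That leaves the heights themselves. On the geometries optimised at B3LYP-D3(BJ)/def2-SVP, the saddle point's and those of the minima on both sides, the barrier in electronic energy above the separated molecules in the gas phase comes to 10.2 kcal/mol at B3LYP-D3(BJ)/def2-SVP, 18.5 kcal/mol at M06-2X/def2-TZVP and 8.7 kcal/mol at PBE0-D3(BJ)/def2-SVP.

The other thing worth knowing is the energy between the two sides of the reaction. At the level of the geometries, the calculation has a reaction energy of -48.5 kcal/mol at B3LYP-D3(BJ)/def2-SVP in the gas phase, in electronic energy, between the separate, relaxed molecules of the two sides. Next comes a reaction energy of -45.6 kcal/mol at M06-2X/def2-TZVP//B3LYP-D3(BJ)/def2-SVP in the gas phase, in electronic energy, between the separate, relaxed molecules of the two sides. The remaining level gives a reaction energy of -58.7 kcal/mol at PBE0-D3(BJ)/def2-SVP//B3LYP-D3(BJ)/def2-SVP in the gas phase, in electronic energy, between the separate, relaxed molecules of the two sides.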